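In `CC(C)[C@:3](C)([CH3:6])[Se@@:2](C)=[O:1]>>CC(C)[C:3](C)=[CH2:6].C[Se:2][OH:1]`, carbon C3 carries an isopropyl group, a methyl group, the methyl carbon C6 and selenium Se2, and Se2 carries a further methyl group and oxygen O1. As drawn, from left to right, this step is a selenoxide syn elimination. The left side is one molecule, `CC(C)C(C)(C)[Se@@](C)=O`, and the right side is two, the alkene `[CH2:6]=[C:3](C)C(C)C` and the selenenic acid `C[Se:2][OH:1]`. No atom is drawn with a formal charge. C3 bears no hydrogen of its own, and selenium is bound to three atoms: C3, the carbon of its methyl group and O1. Three carbons next to C3 carry hydrogen: C6 and the unlabelled methyl carbon with three each, and the central carbon of the isopropyl group with one. Of these, the drawn reaction uses C6, and the hydrogen concerned is H6. O1 carries no hydrogen on the left. The step involves five atoms, H6, C6, C3, Se2 and O1, and every change lies among them. The H6-C6 bond breaks, the H6-O1 bond forms, and the C3-Se2 bond breaks. The C6-C3 bond rises to a double bond. In the alkene, C3 bears the methyl and isopropyl groups and a double bond to C6, which is left as a methylene end with two hydrogens. In the selenenic acid, selenium keeps its methyl group and holds O1 by a single bond, and O1 now bears the former H6. The geometries come from B3LYP-D3(BJ)/def2-SVP; the barriers, electronic energies in the gas phase, count from the reactant at its lowest located minimum. This step's barrier is 15.6 kcal/mol at B3LYP/def2-SVP and 16.4 kcal/mol at B3LYP-D3(BJ)/def2-SVP: it moves by +0.8 kcal/mol. Among the 57 steps of its class computed alike the median move is +0.7 kcal/mol; between +0.1 kcal/mol and +1.3 kcal/mol lie eight of ten: this step lies inside that span. A next step of this class computed alike: its barrier at B3LYP/def2-SVP plus the class's median, give or take 0.6 kcal/mol, is what to expect at B3LYP-D3(BJ)/def2-SVP: it held in eight of ten or more of these steps. For this step too the sum came within the allowance: 16.3 kcal/mol, 0.1 kcal/mol from its barrier at B3LYP-D3(BJ)/def2-SVP; taken as it is, the barrier at B3LYP/def2-SVP misses that at B3LYP-D3(BJ)/def2-SVP by 0.8 kcal/mol; this step is itself among the 57 steps counted. With the geometries unchanged, a better level, ωB97M-V/def2-TZVP, gives this step a barrier of 24.4 kcal/mol.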